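Groups on the reacting atoms, straight off the drawing: `CCC(=O)[C:7]1=[C:1](OC)[CH2:5][O:9][C:6](=O)[CH2:2]1>>CCC(=O)[C:7]([C:1](OC)=[CH2:5])=[CH2:2].O=[C:6]=[O:9]`. C7 carries a propanoyl group, bound through its ketone carbon, and the far side of that ketone is an ethyl group. C1 carries a methoxy group, bound through its oxygen. C7 and C1 share the one carbon-carbon double bond of the ring. C2 and C5 are plain methylene carbons, each with two hydrogens and no substituent. C2 sits between C7 and C6; C5 sits between C1 and O9. C6 is the carbonyl carbon of the cyclic ester, its carbonyl oxygen outside the ring, and O9 is the ring oxygen of that ester. Counting round from C7 gives C7, C1, C5, O9, C6, C2 and back to C7: a six-membered ring of five carbons and one oxygen.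

The step drawn here, read from left to right, is a retro-hetero-Diels-Alder loss of carbon dioxide from a 3,6-dihydro-2-pyranone to a diene.

So the reactant `CCC(=O)[C:7]1=[C:1](OC)[CH2:5][O:9][C:6](=O)[CH2:2]1` comes apart into two molecules, the diene `[CH2:5]=[C:1](OC)[C:7](=[CH2:2])C(=O)CC` and carbon dioxide `O=[C:6]=[O:9]`. Two bonds break, and no new bond forms between atoms that were apart. C2-C6 breaks, a carbon-carbon bond. C5-O9 breaks, a carbon-oxygen bond. The remaining four changes are changes of bond order along atoms that stay joined. O9-C6 rises to a double bond, and C6 leaves with O9 and its carbonyl oxygen as carbon dioxide. C2-C7 rises to a double bond. C1-C5 rises to a double bond. C7-C1 drops to a single bond.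

Now the diene as drawn. C7 holds the propanoyl group and the methylene end C2. C1 holds the methoxy group and the methylene end C5. C7 and C1 are joined by a single bond, with both substituents on these two inner carbons and both outer carbons bare. The propanoyl and methoxy groups stay on the atoms that carried them, and no hydrogen moves. Neither group sits directly on an atom of a breaking bond: the propanoyl group is on the neighbour of C2, the methoxy group on the neighbour of C5.

Energies are electronic, at B3LYP-D3(BJ)/def2-SVP in the gas phase, counted from the minimum at the reactant end of the path; how far a bond has come means the share made of its change in Wiberg bond order between the path's two ends. The barrier comes to 45.7 kcal/mol, the reaction energy to -3.2 kcal/mol. At the saddle point C2-C6 measures 1.75 Å (bond order 0.63) and C5-O9 measures 2.19 Å (bond order 0.29). The 409 steps of its class, computed alike, have a median of 53% for how far the two breaking bonds have come at the saddle point, and eight of ten lie between 50% and 56%; here it is 52% on the mean: this step lies inside that span. Up to a reaction energy of -0.4 kcal/mol, their median, these steps make up the half with the lower reaction energies, with saddle points at a median of 53%; the other half at 54%: within a point of each other: in this class the two halves do not part; this step is of the half with the lower reaction energies. The 87 classes computed alike, cut in three by their median reaction energies: in the most downhill third (-107.9 kcal/mol to -31.5 kcal/mol) the classes' saddle points lie at a median of 27%, in the middle third at 39%, in the third at the uphill end (-9.5 kcal/mol to +39.7 kcal/mol) at 51%; this step's class, at -0.4 kcal/mol, is of the last third; for related steps textbooks know this direction, the more downhill the earlier the saddle point, as the Hammond postulate. Over the steps of this step's class the bond in C2-C6's place is the further along at the saddle point in 0 of every 100, the one in C5-O9's place in 100; in 0 the two are level or no call can be made; in this step C5-O9 is the further along. In this step's class the bonds have come within 3 points of the class's median in eight of ten or more of the steps: so much to allow for on a next step of the class.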